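Let us put the two molecules side by side on the board and read what is drawn. The five-membered heterocycle `Br[c:8]1o[cH:4][cH:6][cH:9]1` has a ring oxygen flanked by C8 and C4. C8 bears the bromine, while C4 bears a hydrogen, and C9 and C6 make up the carbon side of the ring between them. The partner `C[N:7]=[O:3]` is small: a methyl group on N7, and N7 joined by a double bond to O3.

The product is `C[N:7]1[C@H:4]2O[C@:8](Br)([CH:9]=[CH:6]2)[O:3]1`. Reading it against the starting materials, two new bonds appear: C4-N7 forms, and C8-O3 forms. That places the oxygen end of the small partner on the carbon that carries bromine, and the nitrogen end, with its methyl group, on the carbon that carries hydrogen. Inside the old ring, C4-C6 drops to a single bond, C9-C8 drops to a single bond, and C6-C9 rises to a double bond. In the small partner, N7-O3 drops to a single bond. At the saddle point the reacting atoms form a ring of six atoms, and the approach found is the exo one.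

The saddle point and the minima on both sides were optimised at B3LYP-D3(BJ)/def2-SVP in the gas phase; every other level is a single point on those structures. What do we want to know? How high is the barrier at the geometry's own level? What does each of the other levels make of it? And what of the reaction energy?

We need a convention to begin with: barriers are counted from the separated molecules; unless something else is named they are given in electronic energy, in the gas phase, at B3LYP-D3(BJ)/def2-SVP. With that settled, the barrier in electronic energy above the separated molecules in the gas phase, always with the saddle point and the minima on both sides as optimised at B3LYP-D3(BJ)/def2-SVP, comes to 16.0 kcal/mol at B3LYP-D3(BJ)/def2-SVP, 20.9 kcal/mol at B3LYP/6-31G(d), 13.9 kcal/mol at PBE0-D3(BJ)/def2-SVP, 16.9 kcal/mol at PBE0-D3(BJ)/def2-TZVP and 20.6 kcal/mol at ωB97X-D/def2-SVP.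

Now the reaction energies, in the same order of levels. At the geometry's own level we have a reaction energy in electronic energy between the separate, relaxed molecules of the two sides at B3LYP-D3(BJ)/def2-SVP in the gas phase that comes to -4.2 kcal/mol. Next on the board goes a reaction energy in electronic energy between the separate, relaxed molecules of the two sides at B3LYP/6-31G(d)//B3LYP-D3(BJ)/def2-SVP in the gas phase that comes to -1.0 kcal/mol. Then comes a reaction energy in electronic energy between the separate, relaxed molecules of the two sides at PBE0-D3(BJ)/def2-SVP//B3LYP-D3(BJ)/def2-SVP in the gas phase that comes to -10.5 kcal/mol. With the other basis set under that name we write a reaction energy in electronic energy between the separate, relaxed molecules of the two sides at PBE0-D3(BJ)/def2-TZVP//B3LYP-D3(BJ)/def2-SVP in the gas phase that comes to -8.2 kcal/mol. The remaining entry is a reaction energy in electronic energy between the separate, relaxed molecules of the two sides at ωB97X-D/def2-SVP//B3LYP-D3(BJ)/def2-SVP in the gas phase that comes to -7.0 kcal/mol.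

That leaves the shifts of the barrier against the geometry's own level. In electronic energy in the gas phase, the change from B3LYP-D3(BJ)/def2-SVP to B3LYP/6-31G(d)//B3LYP-D3(BJ)/def2-SVP raises the barrier, counted from the separated molecules, by 4.9 kcal/mol. In electronic energy in the gas phase, the change from B3LYP-D3(BJ)/def2-SVP to PBE0-D3(BJ)/def2-SVP//B3LYP-D3(BJ)/def2-SVP lowers the barrier, counted from the separated molecules, by 2.1 kcal/mol. In electronic energy in the gas phase, the change from B3LYP-D3(BJ)/def2-SVP to PBE0-D3(BJ)/def2-TZVP//B3LYP-D3(BJ)/def2-SVP moves the barrier, counted from the separated molecules, by 0.9 kcal/mol, which counts as about the same. In electronic energy in the gas phase, the change from B3LYP-D3(BJ)/def2-SVP to ωB97X-D/def2-SVP//B3LYP-D3(BJ)/def2-SVP raises the barrier, counted from the separated molecules, by 4.6 kcal/mol.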